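`[O:7]=[CH2:8].CC(N)[C:4](N)([OH:1])[CH2:9]C`

On C4 of the diamino alcohol sit a hydroxyl group, O1-H1, an amino group, an ethyl group joined through its methylene carbon C9, and an aminoethyl group joined through the carbon that bears its amino group and a methyl group; C4 itself bears no hydrogen. The partner is formaldehyde, with its carbon C8 doubly bonded to O7 and bearing two hydrogens. The reaction as drawn is `[O:7]=[CH2:8].CC(N)[C:4](N)([OH:1])[CH2:9]C>>C[CH2:9][CH2:8][OH:7].CC(N)[C:4](N)=[O:1]`. A class here gathers steps in which the same bonds change; in this step a carbon-carbon bond forms, a hydrogen-oxygen bond forms, a carbon-carbon bond breaks, a hydrogen-oxygen bond breaks, a carbon-oxygen single bond becomes a double bond and a carbon-oxygen double bond becomes a single bond; its fellow members are steps that start from two molecules, from a public data set, recomputed here. The class takes in which changing bonds share an atom and leaves out all else in a structure; in size the members go up to 10 non-hydrogen atoms. The ethyl group passes from the alcohol to formaldehyde: C4-C9 breaks, and C8-C9 forms at the carbonyl carbon. Hydrogen H1 passes in the same direction, from the hydroxyl oxygen of the alcohol to the carbonyl oxygen of formaldehyde: O1-H1 breaks, and O7-H1 forms. C8-O7 drops to a single bond, and C4-O1 rises to a double bond. At the saddle point the reacting atoms form a ring of six atoms, running C4, O1, H1, O7, C8, C9 and back to C4. One product is the primary alcohol `C[CH2:9][CH2:8][OH:7]`, in which C8 now bears the ethyl group through C9 and a hydroxyl group made of O7 and the former H1. The other is the primary amide `CC(N)[C:4](N)=[O:1]`, in which C4 now bears a carbonyl oxygen, O1, beside its amino group and the aminoethyl group. Barriers from the separated molecules, in electronic energy, in the gas phase, on geometries optimised at B3LYP-D3(BJ)/def2-SVP. At B3LYP-D3(BJ)/def2-SVP this step's barrier is 51.3 kcal/mol, at ωB97M-V/def2-TZVP 61.5 kcal/mol: a move by +10.2 kcal/mol. That move has a median of +9.9 kcal/mol in its class (119 steps computed alike) and runs from +7.4 kcal/mol to +12.7 kcal/mol in eight of ten: this step lies inside that span. For a next step of this class computed alike, add the class's median to its barrier at B3LYP-D3(BJ)/def2-SVP and allow 2.8 kcal/mol either way for the barrier at ωB97M-V/def2-TZVP: of the steps counted, eight of ten or more bear that out. With nothing added this step's barriers at B3LYP-D3(BJ)/def2-SVP and at ωB97M-V/def2-TZVP lie 10.2 kcal/mol apart; the class's median added gives a sum of 61.2 kcal/mol, 0.3 kcal/mol away: within the allowance. This step is one of the 119 steps counted.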